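Which bonds have to be made and broken when pentafluorophenyl azide meets isobutene?

Start from the reaction as drawn, `Fc1c(F)c(F)c([N:1]=[N+:5]=[N-:6])c(F)c1F.C[C:3](C)=[CH2:8]>>C[C:3]1(C)[N:1](c2c(F)c(F)c(F)c(F)c2F)[N:5]=[N:6][CH2:8]1`: two bonds have to be made, N1-C3 and N6-C8, while N1-N5 and C3-C8 each drop to a single bond.

As drawn, from left to right, this step is a 1,3-dipolar cycloaddition of an azide to an alkene.

The molecule on the left is `Fc1c(F)c(F)c([N:1]=[N+:5]=[N-:6])c(F)c1F`, pentafluorophenyl azide, a chain of three nitrogens in the sequence N1, N5, N6, with a formal positive charge on N5 and a formal negative charge on N6. N1 carries a benzene ring, and each of the other five carbons of that ring bears a fluorine. Its partner, `C[C:3](C)=[CH2:8]`, is isobutene, an alkene of four carbons: C3 holds two methyl groups, and C8 is a methylene end with two hydrogens.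

On the right stands one molecule, `C[C:3]1(C)[N:1](c2c(F)c(F)c(F)c(F)c2F)[N:5]=[N:6][CH2:8]1`, which holds every atom of both reactants. Its new ring has five atoms, in the sequence N1, N5, N6, C8, C3. The two formal charges are gone from this molecule, and the one double bond of the new ring lies between N5 and N6. N1, with the fluorinated ring on it, is now bonded to the carbon holding the two methyl groups, and the bare end nitrogen N6 is bonded to the methylene carbon.

By reaction energy is meant the difference between the separate, relaxed molecules of the two sides; electronic energies in the gas phase are used throughout; both levels are run on one set of geometries, from B3LYP-D3(BJ)/def2-SVP.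

At B3LYP-D3(BJ)/def2-SVP this step's reaction energy is -28.1 kcal/mol; at ωB97M-V/def2-TZVP it is -32.2 kcal/mol; the shift is -4.1 kcal/mol.

Within the class, over 636 counted steps, the same change of level shifts the reaction energy by -2.8 kcal/mol in the median, by -3.9 kcal/mol to -1.6 kcal/mol in eight of ten; this step, one of those counted, lies under that span.

For a further step in this class, the class's rule gives its reaction energy at ωB97M-V/def2-TZVP as the one at B3LYP-D3(BJ)/def2-SVP less 2.8 kcal/mol, usually to within 1.2 kcal/mol, as far as that span reaches from the median; the margin is on the shift between the two levels alone, not on how accurate either level is.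

Applied to this step, the rule turns -28.1 kcal/mol into -30.9 kcal/mol (less 2.8 kcal/mol), where ωB97M-V/def2-TZVP gives -32.2 kcal/mol; 1.3 kcal/mol apart, outside the margin.

How often such an estimate holds was counted on some computed cases of the class; for further cases it may hold less often.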